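I start with what is drawn. The reactant is `[H]/N=[C:6](/[C:9](=C)[C:3](=C)C)[NH2:4]`. C6 carries an imine nitrogen, the amino nitrogen N4 and the carbon C9. C9 holds a terminal methylene group and is joined to C3. C3 holds a methylene group of its own and a methyl group. So N4, C6, C9 and C3 stand in a row, with N4 and C3 at the two ends.

Now the products: `C=[C:3](C)[NH2:4]` and `C=[C:9]=[C:6]=N`. The amino group has changed its carbon. C3-N4 forms. C9-C3 breaks. C6-N4 breaks. C6-C9 rises to a double bond. I commit to that reading: the amino group passes from C6 to C3, and the molecule parts into two pieces. At the saddle point the reacting atoms form a ring of four atoms.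

Two questions stay open. How high is the barrier of this step? By how much does that number differ when other levels are put on the same optimised structures?

I fix the convention for the energies: the level is B3LYP-D3(BJ)/def2-SVP in the gas phase and the energies are given in electronic energy, unless something else is named; a barrier is counted from the minimum at the reactant end of the path.

I go through the levels by name, and with the saddle point and the minima on both sides kept as optimised at B3LYP-D3(BJ)/def2-SVP, the barrier in electronic energy above the minimum at the reactant end of the path in the gas phase comes to 94.2 kcal/mol at B3LYP-D3(BJ)/def2-SVP, 94.0 kcal/mol at B3LYP/def2-SVP, 97.2 kcal/mol at M06-2X/def2-TZVP and 97.8 kcal/mol at ωB97M-V/def2-TZVP.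

The reaction energies get their own look. At the geometry's own level the calculation finds a reaction energy of 47.6 kcal/mol in electronic energy between the minima at the two ends of the path at B3LYP-D3(BJ)/def2-SVP in the gas phase. With the dispersion term left out I get a reaction energy of 45.6 kcal/mol in electronic energy between the minima at the two ends of the path at B3LYP/def2-SVP//B3LYP-D3(BJ)/def2-SVP in the gas phase. The third level yields a reaction energy of 48.7 kcal/mol in electronic energy between the minima at the two ends of the path at M06-2X/def2-TZVP//B3LYP-D3(BJ)/def2-SVP in the gas phase. The fourth comes out with a reaction energy of 51.2 kcal/mol in electronic energy between the minima at the two ends of the path at ωB97M-V/def2-TZVP//B3LYP-D3(BJ)/def2-SVP in the gas phase.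

Now the shifts of the barrier against the geometry's own level, in the same order. Going from B3LYP-D3(BJ)/def2-SVP to B3LYP/def2-SVP//B3LYP-D3(BJ)/def2-SVP, in electronic energy in the gas phase, moves the barrier, counted from the minimum at the reactant end of the path, by 0.2 kcal/mol, which counts as about the same. Going from B3LYP-D3(BJ)/def2-SVP to M06-2X/def2-TZVP//B3LYP-D3(BJ)/def2-SVP, in electronic energy in the gas phase, raises the barrier, counted from the minimum at the reactant end of the path, by 3.0 kcal/mol. Going from B3LYP-D3(BJ)/def2-SVP to ωB97M-V/def2-TZVP//B3LYP-D3(BJ)/def2-SVP, in electronic energy in the gas phase, raises the barrier, counted from the minimum at the reactant end of the path, by 3.6 kcal/mol.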